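In `CC(C)(C)O[C:9]([CH2:3][O:5][CH:1]=[CH2:2])=[CH2:7]>>CC(C)(C)O[C:9](=[CH2:3])[CH2:7][CH2:2][CH:1]=[O:5]`, C2-C7 has to be made and O5-C3 has to be broken. As drawn, from left to right, this step is a Claisen-type [3,3]-sigmatropic rearrangement of an allyl vinyl or allyl aryl ether, sulfide or amine.

What does the reactant hold? It is an open chain with no ring, and it carries two ether oxygens. The six reacting atoms run in the order C2, C1, O5, C3, C9, C7. A double bond joins C2 and C1 at one end of this chain, and a second double bond joins C9 and C7 at the other end. O5 links C1 to C3, and C3 links O5 to C9.

What sits at the reacting atoms? C2 and C7 are both methylene ends, and C3 is a methylene group between O5 and C9. C1 bears one hydrogen beside O5. C9 bears the one substituent on the chain, a tert-butoxy group, attached through its oxygen.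

Which other bonds change in the same step? C1-O5 rises to a double bond. C3-C9 also rises to a double bond. C2-C1 drops to a single bond, and C9-C7 drops to a single bond.

What is new in the product? The new C2-C7 bond links the two former methylene ends into a two-carbon bridge. C1 is now an aldehyde carbon, with O5 as its carbonyl oxygen and one hydrogen. C9 still bears the tert-butoxy group and now carries C3 as its methylene end. The product, like the reactant, is an open chain.

On geometries from B3LYP-D3(BJ)/def2-SVP throughout: electronic energies in the gas phase, with barriers from the reactant at its lowest located minimum. Between B3LYP-D3(BJ)/def2-SVP and B3LYP-D3(BJ)/def2-TZVP this step's barrier moves by -1.2 kcal/mol: from 30.9 kcal/mol to 29.7 kcal/mol. The class's own record, 2,091 steps computed alike: a median move of -1.3 kcal/mol, eight of ten from -2.2 kcal/mol to -0.1 kcal/mol: this step lies inside that span. For a next step of this class computed alike: add the class's median to the barrier at B3LYP-D3(BJ)/def2-SVP and allow for 1.2 kcal/mol: so near the sum came to the barrier at B3LYP-D3(BJ)/def2-TZVP in eight of ten or more of these steps. For this step the sum is 29.6 kcal/mol and the barrier at B3LYP-D3(BJ)/def2-TZVP 29.7 kcal/mol: 0.1 kcal/mol apart, within the allowance.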